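`N/[N:6]=[C:7](\[O-])[N+:8](N)(N)[CH3:1]`

Two bonds carry this rearrangement: C1-N8 breaks and C1-N6 forms. In the reactant `N/[N:6]=[C:7](\[O-])[N+:8](N)(N)[CH3:1]` the methyl carbon C1 is attached to N8, a nitrogen drawn with a positive formal charge that also holds two amino groups and the central carbon C7. C7 bears an oxygen drawn with a negative formal charge and is drawn with a double bond to N6, which carries one amino group of its own. In the product `N[N:6]([C:7](=O)[N:8](N)N)[CH3:1]` the methyl group stands on N6, both formal charges are gone, and C7 is drawn as a carbonyl carbon with single bonds to N6 and N8. Along the way N6-C7 drops to a single bond. The whole event is a shift of a methyl group from one nitrogen to the other across the carbon that joins them, and at the saddle point the reacting atoms C1, N6, C7 and N8 form a ring of four atoms.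

The saddle point and the minima on both sides of it were optimised at B3LYP-D3(BJ)/def2-SVP in the gas phase; each further level enters as a single point on those geometries. A barrier quoted for a methyl shift of this kind is always a barrier at some level. How far does the number for this one saddle point differ when the level is exchanged? Which way does each exchange go, and by how much? What the case can show is limited to these four levels and this one step.

For the convention, what follows is electronic energy at B3LYP-D3(BJ)/def2-SVP in the gas phase wherever nothing else is named, with each barrier counted from the minimum at the reactant end of the path.

The shifts are taken one level at a time, beginning with the level that keeps the basis set of the geometry. In the calculation, going from B3LYP-D3(BJ)/def2-SVP to B3LYP/def2-SVP//B3LYP-D3(BJ)/def2-SVP, in electronic energy in the gas phase, moves the barrier, counted from the minimum at the reactant end of the path, by 0.0 kcal/mol, which counts as about the same. For the next level in the series, going from B3LYP-D3(BJ)/def2-SVP to M06-2X/def2-TZVP//B3LYP-D3(BJ)/def2-SVP, in electronic energy in the gas phase, raises the barrier, counted from the minimum at the reactant end of the path, by 8.7 kcal/mol. For the remaining level, going from B3LYP-D3(BJ)/def2-SVP to ωB97M-V/def2-TZVP//B3LYP-D3(BJ)/def2-SVP, in electronic energy in the gas phase, raises the barrier, counted from the minimum at the reactant end of the path, by 6.2 kcal/mol.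

The reaction energies belong to a separate question: where does the product minimum lie against the reactant minimum at each level? The geometry's own level returns a -27.7 kcal/mol reaction energy in electronic energy between the minima at the two ends of the path at B3LYP-D3(BJ)/def2-SVP in the gas phase. The single points then yield a -28.7 kcal/mol reaction energy in electronic energy between the minima at the two ends of the path at B3LYP/def2-SVP//B3LYP-D3(BJ)/def2-SVP in the gas phase, a -23.4 kcal/mol reaction energy in electronic energy between the minima at the two ends of the path at M06-2X/def2-TZVP//B3LYP-D3(BJ)/def2-SVP in the gas phase and a -24.1 kcal/mol reaction energy in electronic energy between the minima at the two ends of the path at ωB97M-V/def2-TZVP//B3LYP-D3(BJ)/def2-SVP in the gas phase.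

There remain the barriers themselves, in the order of levels used for the shifts: with the saddle point and the minima on both sides kept as optimised at B3LYP-D3(BJ)/def2-SVP, the barrier in electronic energy above the minimum at the reactant end of the path in the gas phase comes to 51.9 kcal/mol at B3LYP-D3(BJ)/def2-SVP, 51.8 kcal/mol at B3LYP/def2-SVP, 60.5 kcal/mol at M06-2X/def2-TZVP and 58.0 kcal/mol at ωB97M-V/def2-TZVP.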